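The bonds that have to be made and broken stand in the reaction as drawn, `CO/[CH:5]=[CH:1]/[CH:6]=[CH:7]/CCC/[CH:8]=[CH:4]/C(F)(F)F>>CO[C@@H:5]1[CH:1]=[CH:6][C@@H:7]2CCC[C@H:8]2[C@@H:4]1C(F)(F)F`. The step drawn here, read from left to right, is an intramolecular Diels-Alder reaction. Two bonds form, C5-C4 and C7-C8, and each joins two carbon atoms that are unbonded in the reactant. No bond breaks outright. C5-C1, C6-C7 and C4-C8, double in the reactant, each drop to a single bond, and C1-C6, single in the reactant, rises to a double bond. The reactant is one open chain. Its diene runs through C5, C1, C6 and C7, and its third double bond, between C8 and C4, is linked to the diene by three methylene groups that run from C7 to C8. Each of the six reacting carbons bears one hydrogen. C5, at one end of the diene, also carries a methoxy group through its oxygen, and C7, at the other end, carries the linker. C8 carries the far end of the linker, and C4 carries a trifluoromethyl group. The atoms that hold the two substituents are thus the pair joined by C5-C4, and the two linked atoms are the pair joined by C7-C8. The product is bicyclic: a six-membered ring of C5, C1, C6, C7, C8 and C4 shares C7-C8 with a five-membered ring made of C7, C8 and the three methylene groups. The methoxy and trifluoromethyl groups now stand on neighbouring ring carbons, and C5, C7, C8 and C4 are four stereocentres, each drawn with a defined configuration. Geometries from B3LYP-D3(BJ)/def2-SVP; on them electronic energies in the gas phase, barriers from the reactant at its lowest located minimum. The barrier of this step: 30.0 kcal/mol at B3LYP/def2-SVP; 21.6 kcal/mol at B3LYP-D3(BJ)/def2-SVP; the move, -8.4 kcal/mol. For that change the class's median is -7.3 kcal/mol over 329 steps computed alike; eight of ten lie between -9.0 kcal/mol and -4.6 kcal/mol; this step lies inside that span. What to allow for on a next step of this class computed alike: 2.7 kcal/mol around the barrier at B3LYP/def2-SVP with the class's median added, as in eight of ten or more of these steps. This step's own sum, 22.7 kcal/mol, misses its barrier at B3LYP-D3(BJ)/def2-SVP by 1.1 kcal/mol: within the allowance.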